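Question: what does "the barrier" mean for the addition of `CC[C:8]#[N+:3][O-:1]` to `CO[C:2]1=[CH:6]CCC1=O`, and which figures can be quoted for its one saddle point?

The bonds change in a ring of five atoms: O1, N3 and C8 of the first molecule, C6 and C2 of the second. With labels the reaction is `CC[C:8]#[N+:3][O-:1].CO[C:2]1=[CH:6]CCC1=O>>CC[C:8]1=[N:3][O:1][C@@:2]2(OC)C(=O)CC[C@@H:6]12`. C8-C6 forms and O1-C2 forms. In the drawn structures C8-N3 drops to a double bond and C6-C2 drops to a single bond. C2 carries the methoxy group and stands next to the ketone carbon; C8 carries the ethyl group. The product `CC[C:8]1=[N:3][O:1][C@@:2]2(OC)C(=O)CC[C@@H:6]12` holds two fused rings that share C2 and C6. How high is the saddle point, and how does the figure depend on the kind of energy and on the level of theory?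

A convention comes before any figure: energies are given in electronic energy at ωB97M-V/def2-TZVP//B3LYP-D3(BJ)/def2-SVP in the gas phase, unless something else is named, and a barrier is counted from the separated molecules. On that convention the calculation finds a barrier of 11.9 kcal/mol in electronic energy above the separated molecules at ωB97M-V/def2-TZVP//B3LYP-D3(BJ)/def2-SVP in the gas phase.

Now the kind of energy, one kind at a time. With the vibrational ground state included, the result is a barrier of 12.6 kcal/mol in electronic energy with zero-point energy above the separated molecules at ωB97M-V/def2-TZVP//B3LYP-D3(BJ)/def2-SVP in the gas phase. The thermal terms lead to a barrier of 12.2 kcal/mol in enthalpy above the separated molecules at ωB97M-V/def2-TZVP//B3LYP-D3(BJ)/def2-SVP in the gas phase. What does the free energy do to a step in which two molecules become one? In the computed frequencies, going from electronic energy to free energy (harmonic, 1 atm) at B3LYP-D3(BJ)/def2-SVP in the gas phase raises the barrier, counted from the separated molecules, by 13.7 kcal/mol. The quoted value is then a barrier of 25.6 kcal/mol in free energy (harmonic, 1 atm) above the separated molecules at ωB97M-V/def2-TZVP//B3LYP-D3(BJ)/def2-SVP in the gas phase. With the other treatment of the low modes the same saddle point has a barrier of 26.1 kcal/mol in free energy (low modes after Grimme, 1 atm) above the separated molecules at ωB97M-V/def2-TZVP//B3LYP-D3(BJ)/def2-SVP in the gas phase. The standard state of a free energy for dissolved species is a fixed reference concentration of one mole per litre for every species, in place of a reference pressure. Referred to that state, the harmonic value is a barrier of 23.7 kcal/mol in free energy (harmonic, 1 M) above the separated molecules at ωB97M-V/def2-TZVP//B3LYP-D3(BJ)/def2-SVP in the gas phase. Its counterpart is a barrier of 24.2 kcal/mol in free energy (low modes after Grimme, 1 M) above the separated molecules at ωB97M-V/def2-TZVP//B3LYP-D3(BJ)/def2-SVP in the gas phase.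

Last, the level of theory. What do other levels give on unchanged geometries? Side by side, keeping the structures of the saddle point and of the minima on both sides as B3LYP-D3(BJ)/def2-SVP gave them, the barrier in electronic energy above the separated molecules in the gas phase is 4.7 kcal/mol at B3LYP-D3(BJ)/def2-SVP, 11.7 kcal/mol at M06-2X/6-311+G(d,p), 9.9 kcal/mol at PBE0-D3(BJ)/def2-TZVP, 14.0 kcal/mol at ωB97X-D/def2-TZVP and 11.9 kcal/mol at ωB97M-V/def2-TZVP. Against the level of the geometry, going from B3LYP-D3(BJ)/def2-SVP to PBE0-D3(BJ)/def2-TZVP//B3LYP-D3(BJ)/def2-SVP, in electronic energy in the gas phase, raises the barrier, counted from the separated molecules, by 5.2 kcal/mol. Likewise, going from B3LYP-D3(BJ)/def2-SVP to M06-2X/6-311+G(d,p)//B3LYP-D3(BJ)/def2-SVP, in electronic energy in the gas phase, raises the barrier, counted from the separated molecules, by 7.0 kcal/mol. Finally, going from B3LYP-D3(BJ)/def2-SVP to ωB97X-D/def2-TZVP//B3LYP-D3(BJ)/def2-SVP, in electronic energy in the gas phase, raises the barrier, counted from the separated molecules, by 9.3 kcal/mol.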